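I start with the bonds that must go in `N#C[C:10]1=[C:5](C#N)[C@@:7]2(C3CCC3)[CH:1]=[CH:11][C@@H:6]1[CH2:2][CH2:4]2>>N#C[c:10]1[c:5](C#N)[c:7](C2CCC2)[cH:1][cH:11][cH:6]1.[CH2:2]=[CH2:4]`: C7-C4 and C6-C2 break. No new connection has to form between atoms that were apart. I read the reactant atom by atom. C7 carries the cyclobutyl ring and is joined to C5, C1 and C4. C6 carries one hydrogen and is joined to C10, C11 and C2. So C7 and C6 are the two bridgeheads. Three bridges link them: C5 and C10 with a cyano group each, C1 and C11 with one hydrogen each, and C4 and C2 as two methylene groups. The bridge of C5 and C10 and the bridge of C1 and C11 each hold a double bond as drawn; the bridge of C4 and C2 holds none. Each breaking bond joins a bridgehead to a methylene carbon: C7 to C4, C6 to C2. C7 holds no hydrogen, and C6 holds one.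

C4 and C2 leave with their bond intact as `[CH2:2]=[CH2:4]`. C2-C4 rises to a double bond. The remaining ring through C7, C5, C10, C6, C11 and C1 is drawn as the arene `N#C[c:10]1[cH:6][cH:11][cH:1][c:7](C2CCC2)[c:5]1C#N`. The cyano groups stay on C5 and C10, and the cyclobutyl ring stays on C7. C1, C11 and C6 each keep their hydrogen.

As drawn, from left to right, this step is a retro-Diels-Alder loss of an alkene from a bicyclooctadiene to an arene.

I have three things to settle: how high the climb is, where the transition state lies, and how much the two breaking bonds have changed there. I need a yardstick now. What follows is electronic energy at B3LYP-D3(BJ)/def2-SVP in the gas phase wherever nothing else is named, with each barrier counted from the minimum at the reactant end of the path. By bond order is meant the Wiberg bond order in the IAO basis, by charge the IAO charge.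

My two gauges are C7-C4 and C6-C2. At 2% of the stretch of the path in which the bonds change the electronic energy at B3LYP-D3(BJ)/def2-SVP in the gas phase is 6.4 kcal/mol above the minimum at the reactant end of the path, with C7-C4 at 1.73 Å (bond order 0.87), C6-C2 at 1.65 Å (0.91).

How high is the climb? It comes out as a barrier in electronic energy above the minimum at the reactant end of the path at B3LYP-D3(BJ)/def2-SVP in the gas phase that comes to 28.8 kcal/mol. Right beside it stands a barrier in electronic energy above the minimum at the reactant end of the path at ωB97M-V/def2-TZVP//B3LYP-D3(BJ)/def2-SVP in the gas phase that comes to 35.2 kcal/mol.

Where does the transition state lie? The transition state comes at 44% of the stretch of the path in which the bonds change. Along the path the bonds change in one stage.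

How much of their change in bond order have the two breaking bonds made at that point? The two breaking bonds have made 51% of their change in bond order at the transition state, on average: by that measure (under 40% early, over 60% late) it is central; where it lies on the way, in per cent of the stretch, is another measure.

I look once more at C7 with C4, then C6 with C2. At 44% of the stretch of the path in which the bonds change the electronic energy at B3LYP-D3(BJ)/def2-SVP in the gas phase is 28.8 kcal/mol above the minimum at the reactant end of the path, with C7-C4 at 2.13 Å (bond order 0.44), C6-C2 at 2.08 Å (0.48). The point at 44% of that stretch is not the path's end: its energy stands 31.7 kcal/mol above the minimum at the product end of the path. The step as a whole carries a reaction energy of -2.9 kcal/mol in electronic energy between the minima at the two ends of the path at B3LYP-D3(BJ)/def2-SVP in the gas phase.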